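Which bonds have to be made and which have to be broken in `Clc1ccc([C:1](=[S:4])[O:6][c:2]2ccccc2)cc1>>Clc1ccc([C:1]([S:4][c:2]2ccccc2)=[O:6])cc1`?

C2-S4 is the bond to be made, and C2-O6 is the bond to be broken. As drawn, from left to right, this step is a 1,3 shift of an aryl group from oxygen to sulfur in O-aryl thiono compounds.

Take the left side. The reactant, `[S:4]=[C:1]([O:6][c:2]1ccccc1)c1ccc(Cl)cc1`, is a thiono ester. Its centre is C1, a carbon with three neighbours: S4 by a double bond, O6 by a single bond, and a carbon of a benzene ring. That ring bears a chlorine atom para to C1. S4 is a terminal atom here, with C1 as its sole neighbour. O6 has two neighbours, C1 and C2, and it is the link between the two rings of the molecule. C2 is a ring carbon of a phenyl group with no further substituent, and its other two neighbours are ring carbons that each carry a hydrogen.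

Now the right side. The product, `[O:6]=[C:1]([S:4][c:2]1ccccc1)c1ccc(Cl)cc1`, is a thioester and an isomer of the reactant. Here S4 is the atom with two neighbours, C1 and C2, and it is the link between the rings. O6 is the terminal atom, a carbonyl oxygen with C1 as its sole neighbour. At C1, O6-C1 rises to a double bond and C1-S4 drops to a single bond. S4 and O6 are both bound to C1 on each side of the arrow, and C1 is the one atom between them. The aryl carbon C2 stands at the oxygen end of that chain on the left and at the sulfur end on the right.

Electronic energies in the gas phase are used throughout; by reaction energy is meant the difference between the reactant and the product, each at its lowest located minimum; the two levels differ in how the energy is computed, not in the structures: the geometries are those of B3LYP-D3(BJ)/def2-SVP. From B3LYP-D3(BJ)/def2-SVP to B3LYP-D3(BJ)/def2-TZVP this step's reaction energy goes from -9.0 kcal/mol to -11.7 kcal/mol; that is a shift of -2.7 kcal/mol. Over 253 counted steps of this class, the shift has its median at -2.4 kcal/mol; -2.9 kcal/mol to -2.2 kcal/mol holds eight of ten; among those counted, this step lies inside that span. For a further step of this class, take 2.4 kcal/mol off its reaction energy at B3LYP-D3(BJ)/def2-SVP to estimate the one at B3LYP-D3(BJ)/def2-TZVP; 0.5 kcal/mol is the margin, that span's farthest reach from its median; the margin is on the shift between the two levels alone, not on how accurate either level is. Worked on this step, -9.0 kcal/mol less 2.4 kcal/mol makes -11.4 kcal/mol, where B3LYP-D3(BJ)/def2-TZVP gives -11.7 kcal/mol; the two values lie 0.3 kcal/mol apart, inside the margin; if the 2.4 kcal/mol is left out, the gap comes to 2.7 kcal/mol.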